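In `[CH:2]#[N+:5][NH-:3]` the carbon C2 carries one hydrogen and a triple bond to N5, which bears the formal positive charge; N3, at the other end of the chain, carries one hydrogen and the formal negative charge. In `COC[CH:9]=[C:7](C)C` the double bond joins two differently substituted carbons: C9 carries one hydrogen and a methoxymethyl group, and C7 carries two methyl groups and no hydrogen. The chain has two reacting ends, C2 and N3, and the alkene has two reacting carbons, C7 and C9, so the molecules can join in two ways.

Along the path named methyl-bearing carbon at carbon, `[CH:2]#[N+:5][NH-:3].COC[CH:9]=[C:7](C)C>>COC[C@H:9]1[NH:3][N:5]=[CH:2][C:7]1(C)C`, C2-C7 and N3-C9 form, which gives `COC[C@H:9]1[NH:3][N:5]=[CH:2][C:7]1(C)C`. Here C7, with its two methyl groups, stands next to C2, and C9 stands next to N3. Along the path named methyl-bearing carbon at nitrogen, `[CH:2]#[N+:5][NH-:3].COC[CH:9]=[C:7](C)C>>COC[C@@H:9]1[CH:2]=[N:5][NH:3][C:7]1(C)C`, C2-C9 and N3-C7 form, which gives `COC[C@@H:9]1[CH:2]=[N:5][NH:3][C:7]1(C)C`. Here C7 stands next to N3, and C9 stands next to C2. Both products hold a five-membered ring of C2, N5, N3, C7 and C9, and both keep the methoxymethyl group on C9 and the two methyl groups on C7. Two new bonds form on each path, C7-C9 drops to a single bond, and C2-N5 drops to a double bond. The fork lies in which alkene carbon meets which end of the chain.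

From these structures the forecaster reasoned that the two methyl groups on C7 would push electron density onto C9. It reasoned that C9 would then be the better partner for the electrophilic carbon C2. The forecaster assumed that the methoxymethyl group on C9 would be too weak to reverse this. The forecaster expected that the bond to C2 would be the tighter of the two new bonds at the transition state, and that the bond to N3 would be the longer one. The forecaster reasoned that C7 would be accommodated at the nitrogen end more easily than at the carbon end. The forecaster expected that both effects would point to the same path, and that the methyl-bearing carbon at nitrogen path would have the lower barrier.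

The setting, unless another is named: electronic energy, ωB97M-V/def2-TZVP//B3LYP-D3(BJ)/def2-SVP, the gas phase, with a barrier measured from the separated molecules. On the barriers themselves, the blind forecast that the methyl-bearing carbon at nitrogen path would have the lower barrier does not hold: the barrier in electronic energy above the separated molecules at ωB97M-V/def2-TZVP//B3LYP-D3(BJ)/def2-SVP in the gas phase on the methyl-bearing carbon at nitrogen path, 9.6 kcal/mol, and that on the methyl-bearing carbon at carbon path, 9.8 kcal/mol, are about the same. Side by side, the barrier in electronic energy above the separated molecules at ωB97M-V/def2-TZVP//B3LYP-D3(BJ)/def2-SVP in the gas phase of the methyl-bearing carbon at carbon path and that of the methyl-bearing carbon at nitrogen path lie 0.2 kcal/mol apart, which counts as about the same. At this gap, the methyl-bearing carbon at nitrogen path and the methyl-bearing carbon at carbon path lie too close to name a winner.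

What do the saddle points look like? At each of them the reacting atoms form a ring of five atoms, the ring that the products carry. The charges are IAO charges and the bond orders are of Wiberg's kind, in the IAO basis, at B3LYP-D3(BJ)/def2-SVP. How far has each path come there? In position along the path, the transition state is early in both paths. For the bonds and for C2, the two paths are about the same in the mean share of their change in bond order that the two forming bonds have made, the charge on C2 and the synchronicity, all at the transition state.

The charges on the other reacting atoms can be set beside each other. C9 meets C2 on one path and N3 on the other, with C7 taking the opposite end of the chain. The saddle point that joins C2 to C9 shows a charge of -0.39 e on N3 at the transition state of the methyl-bearing carbon at nitrogen path, a charge of -0.19 e on C9 and a charge of 0.05 e on C7. The saddle point that joins C2 to C7 shows a charge of -0.37 e on N3 at the transition state of the methyl-bearing carbon at carbon path, a charge of -0.16 e on C9 and a charge of 0.03 e on C7.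

Both paths end in the five-membered rings drawn above. The reaction energy in electronic energy between the separate, relaxed molecules of the two sides at ωB97M-V/def2-TZVP//B3LYP-D3(BJ)/def2-SVP in the gas phase on the methyl-bearing carbon at carbon path, -68.8 kcal/mol, is higher than that on the methyl-bearing carbon at nitrogen path, -70.0 kcal/mol. For the same pair of transition states, the barrier in electronic energy above the separated molecules at B3LYP-D3(BJ)/def2-SVP in the gas phase on the methyl-bearing carbon at nitrogen path, 5.5 kcal/mol, and that on the methyl-bearing carbon at carbon path, 6.2 kcal/mol, are about the same.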